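What sits on and next to the reacting atoms of this step, `CCC(=O)[C:4]1=[CH:9][S:3][C:8](C)(C)[CH:2]=[CH:1]1>>CCC(=O)/[C:4]([CH:9]=[S:3])=[CH:1]/[CH:2]=[C:8](C)C`? C8 is the saturated ring carbon, and it bears two methyl groups beside its bonds to S3 and C2. C4 bears a propanoyl group, joined through its carbonyl carbon, while C9, C1 and C2 each bear one hydrogen.

As drawn, from left to right, this step is a six-electron ring opening of a 2H-thiopyran, in which the bond from sulfur to the saturated ring carbon breaks, to an open-chain thiocarbonyl compound with a cis middle double bond.

How is the ring of the reactant built? Six atoms make it up: S3, C9, C4, C1, C2 and C8. Its drawn double bonds are C4-C9 and C2-C1, and sulfur links C9 to C8.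

Which bonds change between these atoms? S3-C8 breaks, and the ring opens there. S3-C9 rises to a double bond, C4-C9 drops to a single bond, C1-C4 rises to a double bond, C2-C1 drops to a single bond, and C8-C2 rises to a double bond.

What is new in the product? S3 is a terminal sulfur, bonded to C9 alone, and C9 is a thiocarbonyl carbon attached to C4. C8 is an open-chain end, double-bonded to C2 and bearing two methyl groups.

Gas phase, electronic energies, barriers from the reactant at its lowest located minimum; the geometries come from B3LYP-D3(BJ)/def2-SVP.

24.4 kcal/mol at B3LYP-D3(BJ)/def2-SVP, 32.1 kcal/mol at ωB97M-V/def2-TZVP: this step's barrier moves by +7.7 kcal/mol between the two. In its class, 290 steps computed alike, the same change comes to +8.0 kcal/mol in the median and to between +7.2 kcal/mol and +8.5 kcal/mol in eight of ten: this step lies inside that span. The class's median added to the barrier at B3LYP-D3(BJ)/def2-SVP estimates the barrier at ωB97M-V/def2-TZVP for a next step computed alike, 0.8 kcal/mol being the allowance: it held in eight of ten or more of these steps. Taken as it is, this step's barrier at B3LYP-D3(BJ)/def2-SVP misses the one at ωB97M-V/def2-TZVP by 7.7 kcal/mol; adding the median gives 32.4 kcal/mol and leaves 0.3 kcal/mol: within the allowance. This step belongs to the 290 steps counted.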